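Start with what the drawing itself allows: `C[N+:5](=[CH2:7])[CH2-:8].C[C:9]#[C:3]C(F)F>>C[N:5]1[CH2:7][C:9](C)=[C:3](C(F)F)[CH2:8]1`. N5 carries a methyl group and stands between two methylene ends, C7 and C8. On the other molecule, C9 bears a methyl group and C3 bears a difluoromethyl group. As drawn, from left to right, this step is a 1,3-dipolar cycloaddition of an azomethine ylide to an alkyne. Here partner A is `[CH2:7]=[N+:5]([CH2-:8])C`, which bears N5, C7 and C8, and partner B is `C[C:9]#[C:3]C(F)F`, which bears C3 and C9.

What has to change? Two bonds form, C7-C9 and C8-C3. C7-N5 drops to a single bond, and the triple bond C9-C3 is drawn as a double bond in the product. The product holds a ring of five atoms.

What would one make of these groups with no calculation at hand? The forecaster reasoned that the highest occupied orbital of partner A would meet the lowest unoccupied orbital of partner B. It reasoned that the difluoromethyl group would deplete C3 and make it the better acceptor, which is probably mistaken, since such a group usually makes the far carbon, here C9, the better acceptor. The forecaster expected C8-C3 to run ahead of C7-C9 at the transition state. It expected C8-C3 to be the shorter of the two distances there and C7-C9 the longer. The forecaster also expected the fluorinated group to ease the barrier.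

None of that can be trusted until it is tested, so go to the saddle point. How long are the two forming bonds there? C7-C9 at the transition state, 2.55 Å, and C8-C3, 2.56 Å, are about the same. The blind forecast of 2.45 Å for C7-C9 at the transition state proved 0.10 Å too short, which counts as a hit. The forecast of 2.25 Å for C8-C3 proved 0.31 Å too short.

A distance is one measure and a bond order another; the bond orders are of Wiberg's kind, in the IAO basis and the charges are IAO charges, at B3LYP-D3(BJ)/def2-SVP. How far has each new bond come? The calculation finds a bond order of 0.18 for C7-C9 at the transition state and a bond order of 0.16 for C8-C3. C7-C9 has covered 16% of the way to its product bond order, and C8-C3 has covered 15% of the way to its product bond order. Taken as a pair, the two bonds show a synchronicity of 0.96 at the transition state. Does either one stand out in front? The blind forecast that C8-C3 would be further along than C7-C9 at the transition state does not hold: C7-C9 and C8-C3 are about equally far along at the transition state.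

What of the bonds already present? The optimised structure has a bond order of 1.36 for C7-N5 at the transition state and a bond order of 1.37 for N5-C8, beside a bond order of 2.58 for C9-C3. Which way does charge move between the two molecules? Partner A has given up 0.15 e of charge at the transition state, and partner B has taken up 0.15 e of charge at the transition state. Where does this structure lie between reactant and product? The saddle point is early, and the path runs in one stage.

Only now does energy enter, and its terms have to be fixed before any figure is believed. Unless the sentence names something else, read every energy as electronic energy at ωB97M-V/def2-TZVP on geometries from B3LYP-D3(BJ)/def2-SVP in the gas phase and every barrier as measured from the complex of the two partners. How high is the climb? The calculation arrives at a 3.1 kcal/mol barrier above the complex of the two partners, in electronic energy at ωB97M-V/def2-TZVP//B3LYP-D3(BJ)/def2-SVP in the gas phase. The blind forecast of 8.0 kcal/mol for the barrier in electronic energy above the complex of the two partners at ωB97M-V/def2-TZVP//B3LYP-D3(BJ)/def2-SVP in the gas phase proved 4.9 kcal/mol too high.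

One question remains: where does the step end? The path closes on a reaction energy that comes to -83.2 kcal/mol between the minima at the two ends of the path, in electronic energy at ωB97M-V/def2-TZVP//B3LYP-D3(BJ)/def2-SVP in the gas phase.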